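Which end of this ylide bonds to which carbon of the alkene, and how high is the barrier each way?

Start with the drawings, before any energy. One molecule is the ylide `[CH:5]#[N+:9][CH2-:3]`. Its end carbon C5 carries one hydrogen and is triply bonded to N9, which has a formal positive charge; its other end, C3, is a methylene carbon with a formal negative charge. The second molecule is the alkene `CS[C:7](C)=[CH2:4]`. Here C7 carries a methylthio group and a methyl group, and C4, at the other end of the double bond, is a bare methylene carbon.

Now pair the ends, with a pencil if you like. The two ends of the ylide have to reach the two ends of the double bond, and there are two ways of doing that. Path 2 is `[CH:5]#[N+:9][CH2-:3].CS[C:7](C)=[CH2:4]>>CS[C@@:7]1(C)[CH:5]=[N:9][CH2:3][CH2:4]1`: C5-C7 and C3-C4 form, C7-C4 drops to a single bond, and C5-N9 drops to a double bond. Path 1 is `[CH:5]#[N+:9][CH2-:3].CS[C:7](C)=[CH2:4]>>CS[C@@:7]1(C)[CH2:3][N:9]=[CH:5][CH2:4]1`: C5-C4 and C3-C7 form, C4-C7 drops to a single bond, and C5-N9 drops to a double bond. Path 2 ends in `CS[C@@:7]1(C)[CH:5]=[N:9][CH2:3][CH2:4]1` and path 1 in `CS[C@:7]1(C)[CH2:4][CH:5]=[N:9][CH2:3]1`; each is a five-membered ring holding an imine. Count the neighbours of C7 in each product. It keeps the methylthio group, the methyl group and C4, and its fourth neighbour is C5 on path 2 and C3 on path 1.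

What might one make of this from the structures alone? The forecaster reasoned, probably mistakenly, that C3 would be the nucleophilic end of the ylide; in a simple nitrile ylide that end is usually the nitrile carbon, here C5. The forecaster mistakenly thought that the sulfur lone pair would feed electron density onto C7 and leave C4 as the natural partner for C3; that lone pair in fact makes the far carbon, C4, the electron-rich end of the alkene. On that mistaken premise, the forecaster argued that path 1 would send C3 to the doubly substituted, supposedly electron-rich carbon C7. The forecaster reasoned that the slim carbon C5 would meet C7 readily on path 2. The forecaster expected that path 2 would have the lower barrier.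

Energies are given in electronic energy at ωB97M-V/def2-TZVP//B3LYP-D3(BJ)/def2-SVP in the gas phase, unless something else is named, and a barrier is counted from the separated molecules. On the two barriers: the blind forecast that path 2 would have the lower barrier does not hold: the barrier in electronic energy above the separated molecules at ωB97M-V/def2-TZVP//B3LYP-D3(BJ)/def2-SVP in the gas phase on path 2, 8.0 kcal/mol, and that on path 1, 8.2 kcal/mol, are about the same. Put as a single gap, the barrier in electronic energy above the separated molecules at ωB97M-V/def2-TZVP//B3LYP-D3(BJ)/def2-SVP in the gas phase of path 1 and that of path 2 lie 0.2 kcal/mol apart, which counts as about the same. Path 2 and path 1 lie too close to name a winner.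

With the energies side by side, the next question is what the two transition states look like. By bond order is meant the Wiberg bond order in the IAO basis, by charge the IAO charge, at B3LYP-D3(BJ)/def2-SVP. Take path 2: C3-C4 and C5-C7 are about equally far along at the transition state of path 2. Turn then to path 1, where the pairing of the ends is the other one: at the transition state of path 1, C5-C4 and C3-C7 are about equally far along. As for the position along the path, the transition state is early in both paths. The two paths are about the same in the mean share of their change in bond order that the two forming bonds have made, the charge on C5, the charge on C3 and the synchronicity, all at the transition state.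

The two carbons of the former double bond are the atoms that swap partners, so look at those next. The calculation places C4 with a charge of -0.32 e at the transition state of path 2 and C7 with a charge of -0.08 e. The other pairing brings C4 with a charge of -0.28 e at the transition state of path 1 and C7 with a charge of -0.13 e.

Two further comparisons remain, one at the far end of each path and one on the method. For the two products, the reaction energy in electronic energy between the separate, relaxed molecules of the two sides at ωB97M-V/def2-TZVP//B3LYP-D3(BJ)/def2-SVP in the gas phase on path 2, -76.4 kcal/mol, is lower than that on path 1, -74.8 kcal/mol. The barriers can also be read at the level used for the geometries: the barrier in electronic energy above the separated molecules at B3LYP-D3(BJ)/def2-SVP in the gas phase on path 2, 5.3 kcal/mol, and that on path 1, 5.2 kcal/mol, are about the same.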